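I begin with what the forecaster could see: the structures, the bonds that change, the level, the medium and what was asked. It could see no number of the calculation.

Here is the step as drawn: `c12c(c(c[nH]2)C2CC[N:2](CC2)[C@H](C2CCN(C(/C=C/c3cc(c(F)c(c3)F)F)=O)CC2)CNC(C)=O)cccc1.[CH3:7][Cl:8]>>CC(=O)NC[C@@H](C1CCN(C(=O)/C=C/c2cc(F)c(F)c(F)c2)CC1)[N@+:2]1([CH3:7])CC[C@@H](c2c[nH]c3ccccc32)CC1.[Cl-:8]`. What happens here is a displacement of halide from an alkyl halide by a tertiary amine.

I read the drawing. N2 is the ring nitrogen of a piperidine and carries three carbons. C7 is the methyl carbon of the chloromethane. N2-C7 forms and C7-Cl8 breaks. The product carries a positive charge on N2, beside a chloride anion.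

What would the forecaster make of this? The forecaster reasoned that two neutral molecules giving separated ions should make the step hard. It thought the three alkyl groups on N2 would help, since a large molecule could spread the positive charge. It expected a cost from the branched carbon on N2 as the quaternary centre formed. It thought the departing chloride might find some relief near the amide or indole hydrogen. It judged that these effects would partly cancel.

The forecaster reasoned that chloride would need help from the incoming nitrogen to leave. It expected N2-C7 to be fairly advanced at the saddle point, though clearly longer than a finished bond. It expected C7-Cl8 to be stretched well beyond its normal length.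

I turn to the calculation. Both energies and geometries are those of a neural network potential, OrbMol v2. I fix the convention: energies are gas-phase electronic energy, measured from the isolated molecules, where nothing else is named.

How high is the step? The calculation shows a barrier that comes to 21.9 kcal/mol. The blind guess of 26.0 kcal/mol for the barrier lay 4.1 kcal/mol too high. The path was traced from a single starting conformer.

Next, the two bonds. GFN2-xTB provided the Wiberg bond orders and the charges.

I take the new bond. I note N2-C7 measuring 1.50 Å in the path's last minimum. The computed structure has N2-C7 with a bond order of 0.37 at the transition state and N2-C7 at 2.01 Å at the saddle point. The forecast of 2.00 Å for N2-C7 came out 0.01 Å too short.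

Now the bond that breaks. I write down C7-Cl8 at 1.79 Å at the path's reactant end. The optimised structure shows C7-Cl8 with a bond order of 0.55 at the transition state and C7-Cl8 at 2.27 Å in the transition state. The forecast of 2.40 Å for C7-Cl8 came out 0.13 Å too long. The potential was fitted to ωB97M-V with def2-TZVPD.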